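Which bonds have to be made and which broken in `CC(=O)[N-:3][N+:7](C)=[CH2:1].Br[C:8]#[CH:2]>>CC(=O)[N:3]1[N:7](C)[CH2:1][CH:2]=[C:8]1Br`?

As drawn, from left to right, this step is a 1,3-dipolar cycloaddition of an azomethine imine to an alkyne.

What are the two molecules? One is an open chain of three reacting atoms, C1, N7 and N3. C1 is a methylene end, double-bonded to N7. N7 carries the formal positive charge and a methyl group, and N3 carries the formal negative charge and an acetyl group. The other molecule is an alkyne with a triple bond between C2, which bears a hydrogen, and C8, which bears the bromine.

Which atoms meet? C1 joins C2 and N3 joins C8: C1-C2 forms and N3-C8 forms, and no bond breaks outright. C1-N7 drops to a single bond, and C2-C8 drops from a triple to a double bond.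

What is drawn on the product side? A neutral five-membered ring of N3, N7, C1, C2 and C8, with no formal charges on it. The bromine stands on ring carbon C8, which is bonded to N3, and the ring's carbon-carbon double bond is C2-C8.

Every barrier is taken from the separated molecules; no structure was relaxed in a solvent model: each such model acts on the gas-phase geometries as they are; the barriers told here are electronic energies, all at B3LYP-D3(BJ)/def2-SVP. This step's barrier is 8.1 kcal/mol in the gas phase and 9.2 kcal/mol in a conductor-like polarizable continuum model of toluene: the change of medium shifts the barrier by +1.1 kcal/mol. Taking the 187 counted steps of the class together, the barrier shifts by a median of +1.7 kcal/mol, in eight of ten steps by +1.0 kcal/mol to +3.0 kcal/mol; this step belongs to those counted and lies within that span. Turning to a further step of this class, the barrier in the conductor-like model of toluene is estimated as the one in the gas phase plus 1.7 kcal/mol, plus or minus 1.3 kcal/mol, the farthest that the span runs from its median; the margin speaks of the shift alone and leaves open whether the continuum model is right; with 1.3 kcal/mol of margin on 1.7 kcal/mol, eight cases of ten share the sign of the shift, while its size runs from +1.0 kcal/mol to +3.0 kcal/mol. With this step's own numbers the rule reads 8.1 kcal/mol plus 1.7 kcal/mol, or 9.8 kcal/mol; the barrier computed in the conductor-like model of toluene is 9.2 kcal/mol; the gap, 0.6 kcal/mol, lies inside the margin; with nothing added the gap would be 1.1 kcal/mol.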